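`COC(=O)[C:4]1=[C:1](C2CC2)[N:7](C)[C:5](=[O:2])[C:8]1=[O:10]`

The substrate is a five-membered ring of C4, C1, N7, C5 and C8. C4 bears the methyl ester group and is doubly bonded to C1, which bears a cyclopropyl group. N7 bears a methyl group and stands next to C5. C5 and C8 are adjacent carbonyl carbons, with O2 on C5 and O10 on C8. As drawn, the reaction runs `COC(=O)[C:4]1=[C:1](C2CC2)[N:7](C)[C:5](=[O:2])[C:8]1=[O:10]>>COC(=O)[C:4](/[C:1](C1CC1)=[N:7]/C)=[C:8]=[O:10].[C-:5]#[O+:2]`.

As drawn, from left to right, this step is a loss of carbon monoxide from a pyrrole-2,3-dione to an imidoylketene.

Two bonds break, N7-C5 and C5-C8, and C5 leaves with O2 as carbon monoxide. N7-C1 rises to a double bond, C8-C4 rises to a double bond, C5-O2 rises to a triple bond and C4-C1 drops to a single bond.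

From the structures one would expect a bond between two carbonyl carbons like C5-C8 to be weak and easily stretched. The forecaster reasoned that N7-C5 should resist stretching because amide double-bond character should hold it. The forecaster concluded that C5-C8 would break first and that N7-C5 would lag. The forecaster pictured a path in two stages through one transition state. The forecaster expected a late transition state because the bond breaking should be extensive. The forecaster judged the height of the barrier from the heating that this ring type would need.

For the path itself, what follows is electronic energy at B3LYP-D3(BJ)/def2-SVP in the gas phase wherever nothing else is named, with each barrier counted from the minimum at the reactant end of the path. Throughout, the bond orders are of Wiberg's kind, in the IAO basis. For N7-C5 and C5-C8 the calculation finds that at 3% of the stretch of the path in which the bonds change the electronic energy at B3LYP-D3(BJ)/def2-SVP in the gas phase is 11.7 kcal/mol above the minimum at the reactant end of the path, with N7-C5 at 1.42 Å (bond order 1.05), C5-C8 at 1.71 Å (0.78).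

Where does the transition state lie? The transition state lies at 54% of the stretch of the path in which the bonds change. For the same two bonds at that place, at 54% of the stretch of the path in which the bonds change the electronic energy at B3LYP-D3(BJ)/def2-SVP in the gas phase is 46.7 kcal/mol above the minimum at the reactant end of the path, with N7-C5 at 2.09 Å (bond order 0.32), C5-C8 at 2.29 Å (0.23). As for the position of this saddle point, the blind forecast that the transition state would be late holds: judged by how far the bond changes have come at the transition state, 72% on average (under 40% early, over 60% late), the transition state is late; the per cent of the stretch says where it lies on the way, which is another measure.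

How high is it? The second level of the calculation gives a 43.9 kcal/mol barrier in electronic energy above the minimum at the reactant end of the path at ωB97M-V/def2-TZVP//B3LYP-D3(BJ)/def2-SVP in the gas phase. The level of the geometry gives a 46.7 kcal/mol barrier in electronic energy above the minimum at the reactant end of the path at B3LYP-D3(BJ)/def2-SVP in the gas phase. The blind forecast of 33.0 kcal/mol for the barrier in electronic energy above the minimum at the reactant end of the path at B3LYP-D3(BJ)/def2-SVP in the gas phase came out 13.7 kcal/mol too low.

Do the two breaking bonds change one after the other? The blind forecast that C5-C8 would change before N7-C5 along the path stays open: the calculation does not settle it. Along the stretch, N7-C5 is half changed at 37% of the stretch of the path in which the bonds change, and C5-C8 is half changed at 39% of that stretch. The blind forecast that the path would run in two stages does not hold: the path has a single stage.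

At 54% of the stretch of the path in which the bonds change the path is not yet at its end: the energy there lies 10.1 kcal/mol above the minimum at the product end of the path. The step as a whole has a reaction energy in electronic energy between the minima at the two ends of the path at B3LYP-D3(BJ)/def2-SVP in the gas phase that comes to 36.6 kcal/mol. With the geometries unchanged, a better level, ωB97M-V/def2-TZVP, gives this step a reaction energy of +27.4 kcal/mol.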